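`C[SiH2:2][CH2:4]/[CH:9]=[CH:8]/c1ccc(F)cc1>>C[SiH2:2][C@H:8](c1ccc(F)cc1)[CH:9]=[CH2:4]`

`C[SiH2:2][CH2:4]/[CH:9]=[CH:8]/[N+](=O)[O-]>>C[SiH2:2][C@@H:8]([N+](=O)[O-])[CH:9]=[CH2:4]`

The pair shown is made of two reactions of a single class: from left to right as drawn, a 1,3-silyl shift of an allylsilane each time.

The single change between the two structures is the group on C8: a 4-fluorophenyl ring in the 4-fluorophenyl member, a nitro group in the nitro member. On the left-hand side of each reaction, Si2 carries a methyl group and two hydrogens and is bonded to the methylene carbon C4; C4 is bonded to C9, and C9 is doubly bonded to C8, which bears the varied group and one hydrogen. On the right-hand side, Si2 stands on C8, which also bears C9, the varied group and one hydrogen; C9 is doubly bonded to C4, now a terminal methylene carbon. Between the two sides of either reaction, Si2-C8 forms and Si2-C4 breaks. C4-C9 rises to a double bond, and C9-C8 drops to a single bond. The varied group stands directly on C8, an atom whose bonds change, on each side: on the left-hand side C8 is a doubly bonded carbon, on the right-hand side it is the carbon bonded to Si2. In the nitro member, nitrogen is the atom bonded to C8; in the 4-fluorophenyl member a ring carbon is, and the fluorine stands on the ring carbon opposite it.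

Structures are not part of the comparison: reactants and products are the gas-phase ones in both media; lower means more negative or less positive, and a lower member is named only where the two differ by more than 1.0 kcal/mol; the level B3LYP-D3(BJ)/def2-SVP and electronic energy are common to the four reaction energies; right-hand side less left-hand side, taken between the reactant and the product, each at its lowest located minimum: that is either member's reaction energy. The reaction energies in the gas phase are 6.2 kcal/mol (the 4-fluorophenyl member) and 2.9 kcal/mol (the nitro member), so that the nitro member lies 3.3 kcal/mol lower. The 4-fluorophenyl member's reaction energy in a conductor-like polarizable continuum model of acetonitrile amounts to 6.1 kcal/mol, the nitro member's to 4.3 kcal/mol; the difference comes to 1.8 kcal/mol, and the lower value belongs to the nitro member. The difference, the nitro member's reaction energy less the 4-fluorophenyl member's, is itself a reaction energy: that of a formal exchange, the nitro member's reaction run forwards and the 4-fluorophenyl member's run backwards. From the gas phase to the conductor-like model of acetonitrile, -0.1 kcal/mol is the shift of the 4-fluorophenyl member's reaction energy and +1.4 kcal/mol that of the nitro member's; the difference between the two changes by 1.5 kcal/mol, from -3.3 kcal/mol to -1.8 kcal/mol. In this class, where 241 pairs of 183 reactions are counted, the median shift of a reaction energy is 0.1 kcal/mol in size, the median change of a difference 0.2 kcal/mol; eight in ten differences change by 0.5 kcal/mol or less; 133 pairs can be ranked in the gas phase, and in the conductor-like model of acetonitrile the ranking is unchanged in 122, reversed in none and lost, as too close, in 11; this pair is part of that count. In the case of one more pair from this class, carry the difference in the gas phase over unchanged; eight times out of ten the difference in the conductor-like model of acetonitrile lies within 0.5 kcal/mol of that; in 122 of the 133 ranked pairs the lower member stays the same; single reaction energies are shifted no more than differences in this class: 0.1 kcal/mol against 0.2 kcal/mol in the median; the 0.5 kcal/mol reflects how the differences scatter, not how accurate the continuum model is. Held against that rule, this pair's difference changes by 1.5 kcal/mol, outside the rule's 0.5 kcal/mol; the ranking is the same both times: the nitro member lies lower in the gas phase and in the conductor-like model of acetonitrile.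

How often such an estimate holds was counted on some computed cases of the class; for further cases it may hold less often.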